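How far have the forming and breaking bonds of this step come at its saddle point, and what does it cost to get there?

The step as drawn is `COC[C:4]#[CH:1].C[S:8][OH:9]>>COC[C:4](=[CH2:1])[S@@:8](C)=[O:9]`. As drawn, from left to right, this step is a syn addition of a sulfenic acid to an alkyne over five centres, giving the vinyl sulfoxide. Partner A is `[CH:1]#[C:4]COC`, which bears C1 and C4, and partner B is `C[S:8][OH:9]`, which bears H9, S8 and O9.

Reading the structures, C1 is the terminal carbon of the triple bond and carries one hydrogen, and C4 is the internal carbon and carries the methoxymethyl group. In partner B, S8 bears a methyl group and O9, and O9 bears H9. Two bonds form, C1-H9 and C4-S8, and one breaks, O9-H9. H9 thus moves from O9 to C1, while S8 attaches to C4 and stays bonded to O9, now drawn with a double bond to oxygen. The triple bond C1-C4 is drawn double in the product, where C1 has become a methylene end.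

This leaves several questions open. Does O9-H9 give way in pace with the growth of C1-H9? Where does C4-S8 stand at that moment? What happens to the charge on sulfur and on the terminal carbon? Which partner pays more to take up its transition-state shape?

The optimised saddle point has C1-H9 at 1.44 Å and C4-S8 at 2.37 Å and O9-H9 at 1.17 Å at the transition state. At the other end of the path stand C1-H9 at 1.09 Å at the product end of the path and C4-S8 at 1.83 Å. The bond that breaks starts out with O9-H9 at 0.98 Å at the reactant end of the path.

To turn these lengths into progress, note that charges are IAO charges and bond orders are Wiberg bond orders in the IAO basis, at B3LYP-D3(BJ)/def2-SVP. For the hydrogen in transit, C1-H9 has made 38% of its change in bond order at the transition state, and O9-H9 has made 39% of its change in bond order. O9-H9 and C1-H9 are about equally far along at the transition state, and along the path O9-H9 and C1-H9 change together. At sulfur, C4-S8 has made 44% of its change in bond order at the transition state. In bond order, the bond order of C1-H9 at the transition state, 0.37, and that of C4-S8, 0.38, are about the same. On average the three forming and breaking bonds stand at 41% of their change in bond order at the transition state, and the calculation assigns a synchronicity of 0.95 at the transition state. The saddle point is central, and along the path the bonds change in one stage.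

For sulfur the calculation has 0.32 e on S8 at the reactant end of the path and then 0.62 e on S8 at the transition state. The terminal carbon shows -0.24 e on C1 at the reactant end of the path and then -0.36 e on C1 at the transition state.

The remaining questions concern energy. Here the level is ωB97M-V/def2-TZVP//B3LYP-D3(BJ)/def2-SVP in the gas phase, energies are told in free energy (harmonic, 1 M) and a barrier is measured from the complex of the two partners, save where something else is named. On the cost of bending each partner into shape, the electronic distortion energy of partner A at B3LYP-D3(BJ)/def2-SVP in the gas phase, 18.1 kcal/mol, is smaller than that of partner B, 19.6 kcal/mol. Beside these costs stands an electronic interaction energy of -31.5 kcal/mol between the two distorted partners at the transition state at B3LYP-D3(BJ)/def2-SVP in the gas phase.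

How high, then, is the saddle point? The calculation gives a barrier that comes to 18.2 kcal/mol above the complex of the two partners, in free energy (harmonic, 1 M) at ωB97M-V/def2-TZVP//B3LYP-D3(BJ)/def2-SVP in the gas phase. Where does the step end? The path closes with a -20.8 kcal/mol reaction energy between the minima at the two ends of the path, in free energy (harmonic, 1 M) at ωB97M-V/def2-TZVP//B3LYP-D3(BJ)/def2-SVP in the gas phase.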